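Start with what is drawn, and look at the groups on and next to the reacting atoms: `C[C:4](=[C:5](N)N)[CH2:2][OH:1]>>C[C:4]([C:5](N)(N)[OH:1])=[CH2:2]`. In this step, as in every member of its class, a carbon-oxygen bond forms, a carbon-oxygen bond breaks, a carbon-carbon single bond becomes a double bond and a carbon-carbon double bond becomes a single bond; the members are steps that start from one molecule, all from two public data sets and recomputed here. Membership goes by the changing bonds and by which of them share an atom, not by what else the molecule bears; the largest member has 10 non-hydrogen atoms. What do you have on the left? One open-chain alcohol with a carbon-carbon double bond between C4 and C5. Take C5 at that double bond: it carries two amino groups. What does C4, at the other end, carry? A methyl group and the methylene carbon C2. C2 in turn bears two hydrogens and the hydroxyl oxygen O1. How many bonds separate O1 from C5 as drawn? Three, through C2 and C4. Which bonds have to change to reach the right-hand side? On the oxygen's side, C5-O1 forms and C2-O1 breaks. The product is an isomer of the reactant, and its new carbon-oxygen bond gives C5 three bonds to heteroatoms: O1 and the two amino nitrogens. In the carbon chain, C5-C4 drops to a single bond and C2-C4 rises to a double bond, which leaves C2 as a methylene end on C4. Where do you find the ring in all this? Only at the saddle point, where the reacting atoms C2, C4, C5 and O1 form a ring of four atoms. Both barriers count from the minimum at the reactant end of the path, at B3LYP-D3(BJ)/def2-SVP, with geometries and harmonic frequencies of that level, as an ideal gas at 298.15 K and 1 atm; in this class one molecule passes through the saddle point. Zero-point energy, thermal enthalpy and entropy all change on the way up; the first two changes, and minus the temperature times the third, make the electronic barrier a free energy of activation. In free energy the barrier of this step reads 52.0 kcal/mol, in electronic energy 54.8 kcal/mol: they differ by the correction, -2.8 kcal/mol. 284 steps counted for the class: a median correction of -2.2 kcal/mol, four in five between -3.3 kcal/mol and -0.7 kcal/mol; this step's correction lies inside that range. An estimate for a further step of the class: its electronic barrier with 2.2 kcal/mol taken off, give or take 1.5 kcal/mol; at least four counted steps in five bear that out. Here: 54.8 kcal/mol less 2.2 kcal/mol leaves 52.6 kcal/mol, against 52.0 kcal/mol computed: 0.6 kcal/mol apart, inside the margin.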